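`c1ccc([CH:9]=[N+:5]=[N-:2])cc1.C[C:3]#[CH:7]`

The diazo carbon C9 of phenyldiazomethane carries a phenyl group and one hydrogen, and it is joined through the central nitrogen N5 to the terminal nitrogen N2. The alkyne partner carries a hydrogen on C7 and a substituent on C3. In the first member that substituent is a methyl group, as the reaction drawn here has it: `c1ccc([CH:9]=[N+:5]=[N-:2])cc1.C[C:3]#[CH:7]>>C[C:3]1=[CH:7][N:2]=[N:5][C@@H:9]1c1ccccc1`. In the second member the alkyne is `[CH:7]#[C:3]COC`, where a methoxymethyl group stands on C3 and an oxygen sits one carbon away from that atom. Everything else is the same in the two reactions. Two bonds form, C9-C3 and N2-C7, and each product holds a ring of five atoms: C3, C7, N2, N5 and C9. The varied group sits directly on an atom that gains a bond. From these structures the forecaster reasoned that the electronegative oxygen would pull density from the alkyne. That pull should lower both frontier orbitals of the alkyne. The alkyne should then be a better acceptor toward the nucleophilic diazo carbon C9. The forecaster reasoned that the lone pairs of that oxygen could not conjugate with the alkyne, which would limit the effect. The forecaster expected the methoxymethyl member to have the lower barrier and guessed a figure for the gap. What follows is electronic energy at ωB97M-V/def2-TZVP on geometries from B3LYP-D3(BJ)/def2-SVP in the gas phase, with each barrier counted from the separated molecules, wherever nothing else is named. The direction of the effect: the blind forecast that the methoxymethyl member would have the lower barrier holds: the barrier in electronic energy above the separated molecules at ωB97M-V/def2-TZVP//B3LYP-D3(BJ)/def2-SVP in the gas phase for the methoxymethyl member, 13.1 kcal/mol, is lower than that for the methyl member, 18.0 kcal/mol. The blind forecast of 1.3 kcal/mol for the gap by which the methoxymethyl member would lie below the other, both barriers taken in electronic energy above the separated molecules at ωB97M-V/def2-TZVP//B3LYP-D3(BJ)/def2-SVP in the gas phase, came out 3.6 kcal/mol too small. In the calculation, the barrier in electronic energy above the separated molecules at ωB97M-V/def2-TZVP//B3LYP-D3(BJ)/def2-SVP in the gas phase of the methoxymethyl member lies 4.9 kcal/mol below that of the methyl member. Bond orders are Wiberg bond orders in the IAO basis and charges are IAO charges, at B3LYP-D3(BJ)/def2-SVP. The varied group stands on C3, and the new bond at that atom is C9-C3. The optimised structures have C9-C3 at 2.28 Å at the transition state of the methyl member and C9-C3 at 2.25 Å at the transition state of the methoxymethyl member. At the other alkyne carbon the new bond is N2-C7, and N2-C7 at the transition state of the methoxymethyl member, 2.27 Å, is longer than that bond at the transition state of the methyl member, 2.23 Å. C9-C3 and N2-C7 are about equally far along at the transition state of the methyl member. The charge on C3 comes next, on the atom that carries the group: the charge on C3 at the transition state of the methyl member, -0.04 e, is more positive than that at the transition state of the methoxymethyl member, -0.08 e. For the remaining reacting atoms of the alkyne and the diazo unit, the two members are about the same in the charge on C9, the charge on N2 and the charge on C7, all at the transition state. As for the position of the saddle point on the path, the transition state is early in both members. The step ends in the ring product, and the reaction energy in electronic energy between the separate, relaxed molecules of the two sides at ωB97M-V/def2-TZVP//B3LYP-D3(BJ)/def2-SVP in the gas phase for the methyl member, -52.3 kcal/mol, is higher than that for the methoxymethyl member, -54.6 kcal/mol. One further pair of barriers comes from the method of the geometries: the barrier in electronic energy above the separated molecules at B3LYP-D3(BJ)/def2-SVP in the gas phase for the methoxymethyl member, 8.8 kcal/mol, is lower than that for the methyl member, 14.5 kcal/mol.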